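Worth working through from the drawing: `Br[C:5]#[N+:8][O-:2].CCS(=O)(=O)[C:1]#[N:6]>>CCS(=O)(=O)[c:1]1[o:2][n:8][c:5](Br)[n:6]1`. A bromine sits on C5, and an ethylsulfonyl group sits on C1, its sulfur bonded straight to C1 and carrying an ethyl chain and two doubly bonded oxygens. The bromine-bearing molecule is a nitrile oxide: C5 is triply bonded to N8, N8 has a formal plus charge, and O2, bonded to N8, has a formal minus charge. The open ends of this three-atom unit are C5 and O2. The other molecule is a sulfonyl cyanide, and its cyano group is C1 triply bonded to N6, with N6 as the terminal atom. The two molecules join end to end: C5-N6 forms, and O2-C1 forms in the same step. C5-N8 and N6-C1, each triple as drawn, drop to double bonds. New in the product is a five-membered ring closed by those two bonds, with C5 still bearing bromine, C1 bearing the sulfonyl group, and the formal charges on N8 and O2 gone.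

A card (a summary in numbers, counted over reactions of one class) of this reaction's class rests on 33 reactions that we have computed ourselves; each is, as drawn, a 1,3-dipolar cycloaddition of a nitrile oxide to a nitrile; these reactions all pair a nitrile oxide with a nitrile whose cyano group stands on a saturated carbon or an aromatic ring, a cyanoformate ester, a carbamoyl cyanide, a sulfonyl cyanide, or an N,N-disubstituted cyanamide; in all they have 8 to 11 non-hydrogen atoms. The level is ωB97M-V/def2-TZVP//B3LYP-D3(BJ)/def2-SVP in the gas phase, the energies are electronic, and a barrier counts from the separated molecules. With 10.7 kcal/mol as their median, eight of ten of the card's barriers fall between 8.6 kcal/mol and 14.1 kcal/mol. Tried on its own members, each left out in turn, the median of the others misses the calculated barrier by 1.8 kcal/mol on the mean; 61% of these estimates lie within two kcal/mol. For this reaction the estimate, the median of the other members, is 10.8 kcal/mol. Computed, this reaction's barrier comes to 8.8 kcal/mol. The range of eight in ten of the card's barriers has this one inside it. The estimate stands 2.0 kcal/mol too high, which is about as large as the 1.8 kcal/mol that the card errs by on the mean. At the saddle point, C5-N6 measures 1.97 Å to 2.09 Å in eight of ten of the card's reactions, 2.03 Å by the card's estimate and 2.09 Å in the calculation; O2-C1 measures 2.19 Å to 2.51 Å in eight of ten of the card's reactions, 2.29 Å by the card's estimate and 2.21 Å in the calculation.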